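The question is which bonds change between the labelled atoms in the step `[OH+]=C([CH:7]=[CH2:3])/[C:8](Cl)=[CH:9]/C(F)(F)F>>OC1=[C:8](Cl)[C@H:9](C(F)(F)F)[CH2:3][CH+:7]1`, and what each reacting atom bears in the product. In the reactant as drawn, C9 carries a trifluoromethyl group and one hydrogen, and its neighbour C8 carries a chlorine atom. C3 is a terminal methylene carbon, and its neighbour C7 carries one hydrogen. C7 and C8 are both attached to one unlabelled carbon, which bears the oxygen. That oxygen is protonated, double-bonded to the unlabelled carbon, and holds the formal positive charge of the cation. As drawn, from left to right, this step is a Nazarov cyclisation.

Five carbons run in an open chain through this molecule: C3, C7, the unlabelled carbon, C8 and C9. A carbon-carbon double bond stands on each side of the protonated carbonyl group, C3-C7 on one side and C8-C9 on the other. The two ends of the chain are C3 and C9, and these are the atoms that become joined. C3-C9 forms as the one new bond of the step. C3-C7 drops to a single bond, and C8-C9 drops to a single bond.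

The product is a five-membered ring of carbon atoms. In it, C9 is a saturated ring carbon and, as drawn, a stereocentre, still bearing the trifluoromethyl group and its hydrogen. C3 is a ring methylene carbon. C8 bears the chlorine atom and is drawn double-bonded to the unlabelled carbon, whose oxygen is now a neutral hydroxyl group. The formal positive charge stands on C7, which bears one hydrogen.

Counted from the reactant at its lowest located minimum: electronic energies, gas phase, geometries from B3LYP-D3(BJ)/def2-SVP throughout. This step's barrier reads 16.8 kcal/mol at M06-2X/def2-TZVP and 16.6 kcal/mol at ωB97M-V/def2-TZVP, a move by -0.2 kcal/mol. For that change the class's median is -0.7 kcal/mol over 133 steps computed alike; eight of ten lie between -1.4 kcal/mol and -0.2 kcal/mol; this step lies at the upper edge of that span. A next step of this class computed alike: its barrier at M06-2X/def2-TZVP plus the class's median, give or take 0.7 kcal/mol, is what to expect at ωB97M-V/def2-TZVP: it held in eight of ten or more of these steps. On this step itself 16.8 kcal/mol with the median added gives 16.1 kcal/mol, 0.5 kcal/mol from the 16.6 kcal/mol at ωB97M-V/def2-TZVP: within that allowance; with nothing added the two barriers lie 0.2 kcal/mol apart; this step is itself among the 133 steps counted.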